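In `C[Si](C)(C)OC[C:4]#[CH:8].C[S:6][OH:2]>>C[Si](C)(C)OC[C:4](=[CH2:8])[S@@:6](C)=[O:2]`, the reacting atoms of the alkyne are C8, the terminal carbon, which bears one hydrogen, and C4, the internal carbon, which bears a methylene group whose oxygen carries the trimethylsilyl group. The reacting atoms of the partner are S6, which bears a methyl group, and O2, which bears H2. The alkyne is `[CH:8]#[C:4]CO[Si](C)(C)C`, the trimethylsilyl ether of propargyl alcohol. The partner is `C[S:6][OH:2]`, methanesulfenic acid, and the single molecule on the product side is `[CH2:8]=[C:4](CO[Si](C)(C)C)[S@@:6](C)=[O:2]`. As drawn, from left to right, this step is a syn addition of a sulfenic acid to an alkyne over five centres, giving the vinyl sulfoxide. The five centres are C4, C8, H2, O2 and S6. Two bonds are new on the product side. C8-H2 forms, and C8 becomes a terminal methylene carbon bearing two hydrogens. C4-S6 forms, and sulfur is attached to the alkyne carbon that bears the ether chain. One bond is gone: O2-H2 breaks, and O2 bears no hydrogen in the product. C8-C4, a triple bond in the alkyne, is drawn as a double bond in the product. The sulfur-oxygen link, single in the acid, is drawn double in the sulfoxide. S6 is drawn as a stereocentre on the product side, with its configuration specified.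

Energies, geometries and harmonic frequencies alike come from B3LYP-D3(BJ)/def2-SVP, gas phase; in this class two molecules become one; both reaction energies are taken between the separate, relaxed molecules of the two sides, the reactant side's energy being taken off the product side's. The correction of this step is +3.1 kcal/mol: its reaction energy is -30.1 kcal/mol in electronic energy and -27.0 kcal/mol with zero-point energy. Zero-point energy is what vibrations hold even at absolute zero; two molecules end as one, so free motion has turned into further vibrations, and the product side holds more zero-point energy. Leaving the class aside and counting all 22,029 computed steps in which two molecules become one, none larger than 28 non-hydrogen atoms, +4.5 kcal/mol is the median correction, and from +3.4 kcal/mol to +5.6 kcal/mol lie four in five; without a class to go by, the estimate is the electronic reaction energy plus 4.5 kcal/mol, give or take 1.1 kcal/mol. That margin comes from the classes counted, most of them cycloadditions, and holds less often outside them. Narrowed to this class (289 counted steps) the median correction is +2.9 kcal/mol and four in five fall between +2.7 kcal/mol and +3.1 kcal/mol; this step lies at the upper end of that range. For a further step of the class: add 2.9 kcal/mol to its electronic reaction energy to obtain the one with zero-point energy; margin 0.2 kcal/mol, that range's farthest reach from its median; both margins are on the correction between the two kinds of energy, neither on the level's own error. On this step the coarser rule gives -25.6 kcal/mol against -27.0 kcal/mol computed: 1.4 kcal/mol apart, outside the coarser rule's margin of 1.1 kcal/mol. The class's rule on this step: -30.1 kcal/mol plus 2.9 kcal/mol gives -27.2 kcal/mol, 0.2 kcal/mol from the computed -27.0 kcal/mol, inside the class's margin of 0.2 kcal/mol; on this step the class's rule is the closer of the two.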